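`C[C:5]1=[CH:2][C@@H:6](C)[S:3](=O)(=O)[CH2:9]1`

S3 carries two oxygens, C6 a methyl group and one hydrogen, and C9 two hydrogens, with C5 bearing a methyl group and C2 one hydrogen, in `C[C:5]1=[CH:2][C@@H:6](C)[S:3](=O)(=O)[CH2:9]1>>C[C:5](/[CH:2]=[CH:6]/C)=[CH2:9].O=[S:3]=O`. As drawn, from left to right, this step is a cheletropic loss of sulfur dioxide from a 3-sulfolene to a diene.

What are the molecules? The reactant `C[C:5]1=[CH:2][C@@H:6](C)[S:3](=O)(=O)[CH2:9]1` is a ring of five atoms, S3, C6, C2, C5 and C9, with a double bond between C2 and C5, and C6 is its one stereocentre. The products are the diene `C=C(C)/C=C/C` and sulfur dioxide, `O=S=O`.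

Which bonds break? C6-S3 breaks and C9-S3 breaks, and S3 leaves with both its oxygens.

What becomes of the four ring carbons? C6-C2 rises to a double bond, C5-C9 rises to a double bond, and C2-C5 drops to a single bond. The diene is drawn with the methyl group on C6 trans to C5 across C6-C2.

Every barrier here is an electronic energy at B3LYP-D3(BJ)/def2-SVP; every barrier is taken from the reactant at its lowest located minimum; nothing was optimised in a solvent model: the gas-phase geometries are kept, and the energy in such a model is computed on them as they are. For this step a barrier of 19.8 kcal/mol in the gas phase stands beside one of 20.0 kcal/mol in a conductor-like polarizable continuum model of toluene, a shift of +0.2 kcal/mol with the change of medium. In the class as counted, 494 steps, the median of the shifts is +0.7 kcal/mol, and +0.1 kcal/mol to +1.2 kcal/mol is the span of eight in ten; this step belongs to those counted and lies within that span. As for a further step of this class, the estimate of the barrier in the conductor-like model of toluene is the value in the gas phase plus 0.7 kcal/mol; that estimate has a margin of 0.6 kcal/mol, the farthest that the span runs from its median; that margin is on the change of medium alone; at 0.6 kcal/mol the margin is over half of the median's 0.7 kcal/mol: the rule says which way the barrier shifts rather than how far. Worked through for this step, 19.8 kcal/mol plus 0.7 kcal/mol equals 20.5 kcal/mol, and the calculation in the conductor-like model of toluene has 20.0 kcal/mol, so that 0.5 kcal/mol lies between the two, inside the margin; without the 0.7 kcal/mol of the rule the gap is 0.2 kcal/mol, the smaller of the two: here the 0.7 kcal/mol takes the estimate further off. B3LYP-D3(BJ)/def2-SVP puts this step's gas-phase barrier too low: on the same geometries ωB97M-V/def2-TZVP gives 33.1 kcal/mol.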